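The bonds to be made and broken are those between the labelled atoms of `COC(=O)[C:9]([C:7](F)=[CH2:2])=[N+:1]=[N-:6]>>COC(=O)[C:9]1=[C:7](F)[CH2:2][N:6]=[N:1]1`. The step drawn here, read from left to right, is a 1,5-electrocyclisation of a vinyldiazo compound to a 3H-pyrazole. The reactant is `[CH2:2]=[C:7](F)[C:9](=[N+:1]=[N-:6])C(=O)OC`, an open chain of five heavy atoms from C2 through C7 and C9 to N1 and N6. C9 is the diazo carbon: it holds the methyl ester group, is joined to C7 and has a double bond to N1. N1 bears the formal positive charge, and N6, the terminal nitrogen, bears the formal negative charge. C7 carries a fluorine atom and has a double bond to C2, a methylene end. In the product, `COC(=O)[C:9]1=[C:7](F)[CH2:2][N:6]=[N:1]1`, these five atoms make up a five-membered ring, and neither nitrogen bears a formal charge. C2-N6 forms and closes that ring. C2-C7 drops to a single bond, and C7-C9 rises to a double bond. The link from C9 to N1, double in the reactant, is drawn single in the product. The barriers told here are electronic energies, all at B3LYP-D3(BJ)/def2-SVP; the geometries are those optimised in the gas phase, and a solvent model enters by single-point energies on them; the zero of every barrier is the reactant at its lowest located minimum. For this step a barrier of 31.9 kcal/mol in a conductor-like polarizable continuum model of acetonitrile stands beside one of 31.2 kcal/mol in the SMD (solvation model based on density) continuum model of acetonitrile; the shift with the change of model is -0.7 kcal/mol. With 97 steps of this class counted, the shifts centre on a median of -0.6 kcal/mol, with eight of ten inside -0.7 kcal/mol to -0.3 kcal/mol; this step, itself counted, lies at the lower edge of that span. Where a further step of this class comes in, take 0.6 kcal/mol off the value in the conductor-like model of acetonitrile, and the result estimates that step's barrier in the SMD model of acetonitrile; the margin that goes with the estimate is 0.3 kcal/mol, the span's greatest distance from the median; the margin is as wide as the shift scatters in the class and says nothing of a model's accuracy. Carried out on this step, the rule gives 31.9 kcal/mol less 0.6 kcal/mol, that is 31.3 kcal/mol, beside 31.2 kcal/mol computed in the SMD model of acetonitrile, a distance of 0.1 kcal/mol, inside the margin; had nothing been taken off, 0.7 kcal/mol would lie between the two.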